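The question is which bonds change in `N#C[C:9]#[N+:3][O-:5].CS[CH:7]=[CH2:4]>>CS[C@H:7]1[O:5][N:3]=[C:9](C#N)[CH2:4]1` and how high the barrier of this step is. On the left, C9 carries a cyano group and is drawn with a triple bond to N3. N3 bears a positive formal charge and is bonded to O5, which bears a negative formal charge, so C9, N3 and O5 make up a nitrile oxide unit. The partner is a vinyl sulfide: C7 carries one hydrogen and a methylthio group, attached through its sulfur atom, and is drawn with a double bond to C4, a methylene end. The nitrile oxide unit thus has C9 and O5 as its two ends, and the alkene has C4 and C7 as its two ends. On the right, C9 is bonded to C4 and O5 is bonded to C7, so two bonds form, C9-C4 and O5-C7. The new ring holds five atoms, linked in the order O5, N3, C9, C4, C7 and back to O5. The methylene end C4 is thus joined to the carbon C9 that carries the cyano group, and C7, with its sulfur group, is joined to the oxygen O5. C4-C7 drops to a single bond. C9-N3, drawn triple on the left, is drawn double on the right, and N3-O5 is drawn single on both sides. The product carries no formal charges, and C7 is a stereocentre in it. The cyano group stays on C9 and the methylthio group stays on C7. At the saddle point of this step the reacting atoms form a ring of five atoms. How high is the barrier of this step?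

Energies are electronic, at B3LYP-D3(BJ)/def2-SVP; the barrier is counted from the complex of the two partners; each number in a solvent rests on single points at the gas-phase geometries and is set against the gas phase; 0.5 kcal/mol or less counts as about the same. For this step the calculation gives a barrier of 11.4 kcal/mol in the gas phase. With the conductor-like model, acetonitrile lowers the barrier by 0.6 kcal/mol; toluene lowers it by 0.4 kcal/mol: the second counts as about the same as in the gas phase. With SMD, acetonitrile lowers the barrier by 0.9 kcal/mol; toluene lowers it by 0.3 kcal/mol: the second counts as about the same as in the gas phase. Which of the two continuum models is used, the conductor-like one or SMD, moves the barrier by no more than 0.5 kcal/mol for either solvent. The charges are IAO charges. The labelled atoms are C9, N3 and O5 of the nitrile oxide unit and C7 and C4 of the alkene; at them C9-C4 and O5-C7 form, C9-N3 and C4-C7 change their bond order, and N3-O5 changes only in its computed bond order. At the transition state the labelled atoms bear 0.13 e less charge, signs aside, than at the reactant end of the path. Of every 100 steps computed alike whose labelled atoms bear over 0.10 e less charge, signs aside, at the transition state, acetonitrile in the conductor-like model lowers the barrier in 31, leaves it about the same in 38 and raises it in 31: this step is one of the 31 with the lower barrier; in SMD acetonitrile lowers this step's barrier.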